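In `[CH:1]#[N+:5][NH-:3].Clc1ccc(C[C:6]#[CH:2])cc1>>Clc1ccc(C[c:6]2[nH:3][n:5][cH:1][cH:2]2)cc1`, which bonds have to be made and broken, and between which atoms?

The step drawn here, read from left to right, is a 1,3-dipolar cycloaddition of a nitrile imine to an alkyne. Two bonds form: C1-C2 and N3-C6. Nothing breaks as drawn: the triple bonds C1-N5 and C2-C6 of the two reactants appear in the product as bonds of a new ring. Take the molecules in turn. The nitrile imine `[CH:1]#[N+:5][NH-:3]` is a chain of three heavy atoms: C1 carries one hydrogen and is triple-bonded to N5, which has a formal positive charge, and N5 is singly bonded to N3, which carries one hydrogen and a formal negative charge. Its partner `[CH:2]#[C:6]Cc1ccc(Cl)cc1` is an alkyne whose terminal carbon, C2, carries one hydrogen. The other alkyne carbon, C6, carries a methylene group, and that methylene links it to a benzene ring with a chlorine opposite the point of attachment. The product `Clc1ccc(C[c:6]2[cH:2][cH:1][n:5][nH:3]2)cc1` is an uncharged pyrazole, a ring of five atoms that runs N3, N5, C1, C2, C6. There N3 bears a hydrogen and stands next to C6, which bears the chlorobenzyl group, while C1 and C2 each bear a hydrogen.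

One set of geometries, optimised at B3LYP-D3(BJ)/def2-SVP, serves both levels; the energies are electronic, in the gas phase; each reaction energy is taken between the separate, relaxed molecules of the two sides. For this step the calculation gives a reaction energy of -111.2 kcal/mol at B3LYP-D3(BJ)/def2-SVP and of -103.1 kcal/mol at B3LYP-D3(BJ)/def2-TZVP: the reaction energy shifts by +8.1 kcal/mol. For this class (384 counted steps), the shift has a median of +8.7 kcal/mol, eight of ten from +7.9 kcal/mol to +10.2 kcal/mol; this step, one of those counted, lies inside that span. For a further step in this class, its reaction energy at B3LYP-D3(BJ)/def2-SVP plus 8.7 kcal/mol stands for the one at B3LYP-D3(BJ)/def2-TZVP, allowing 1.5 kcal/mol, as far as that span reaches from the median; such a margin covers the move from one level to the other and says nothing of the error left at the second. For this step the rule yields -111.2 kcal/mol plus 8.7 kcal/mol, that is -102.5 kcal/mol; the value computed at B3LYP-D3(BJ)/def2-TZVP is -103.1 kcal/mol; the difference, 0.6 kcal/mol, is inside the margin.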